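Eyes on the board, and start where the forecaster started, with nothing in hand but this step: `C/[N:1]=[N+:9](\C)[N-:2]C1CC1.C[C:5]#[CH:7]>>C[N:1]1[N:9](C)[N:2](C2CC2)[C:5](C)=[CH:7]1`.

The forecaster thought straight away that the three nitrogens would react as one unit, with N1 and N2 as the two ends that reach for the alkyne.

As drawn, from left to right, this step is a 1,3-dipolar cycloaddition of an azimine to an alkyne.

Partner A is `C/[N:1]=[N+:9](\C)[N-:2]C1CC1`, which bears N1, N2 and N9, and partner B is `[CH:7]#[C:5]C`, which bears C5 and C7.

What can you read off the drawing yourself? N1 carries a methyl group and is double-bonded to N9, the cationic centre, which carries a methyl group of its own. N2 is the anionic end and carries the cyclopropyl group. In partner B, C5 bears the methyl group and C7 is the terminal carbon. Two bonds form, N1-C7 and N2-C5, and a five-membered ring with three adjacent nitrogens closes. N1-N9 drops to a single bond, and C7-C5 is drawn triple on the left and double on the right.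

Now sit in the forecaster's chair. Where should the tighter contact lie? The forecaster argued that N1 should be the more electrophilic end and that C7 should be the open end of the alkyne. It reasoned that N2 would be slowed by its cyclopropyl group on the way to C5. The forecaster expected a shorter N1-C7 and a longer N2-C5 at the saddle point.

And the height of the climb? The forecaster reasoned that partner A should have a high-lying occupied orbital and should react readily even with an unactivated alkyne. From that the forecaster inferred a figure for the barrier above the complex of the two partners.

What should the saddle point look like as a whole? The forecaster reasoned that both forming bonds should still be long and that the alkyne should be only partly bent. It concluded that the geometry should already be committed to the ring and that the transition state would be central.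

Now open the calculation. How long are the forming bonds? The optimised structure has N1-C7 measuring 2.06 Å at the transition state. The forecast of 2.20 Å for N1-C7 is 0.14 Å longer than the calculated value and counts as a hit.

Move to the other end of the dipole, where the calculation has N2-C5 measuring 2.25 Å. The forecast of 2.40 Å for N2-C5 is 0.15 Å longer than the calculated value and counts as a hit.

For comparison, you can set beside them N1-C7 measuring 1.40 Å at the product end of the path and N2-C5 measuring 1.45 Å.

How far have the bonds come at the saddle point? The bond orders are of Wiberg's kind, in the IAO basis and the charges are IAO charges, at B3LYP-D3(BJ)/def2-SVP. In those terms the structure carries an N1-C7 bond order of 0.39 at the transition state and an N2-C5 bond order of 0.30. N1-C7 has made 35% of its change in bond order, and N2-C5 has made 31% of its change in bond order. The two forming bonds have made 33% of their change in bond order on average. The blind forecast that the transition state would be central does not hold: this is an early transition state.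

And the balance between the two new bonds? At the transition state, N1-C7 and N2-C5 are about equally far along, with a synchronicity of 0.93 at the transition state. What about the bonds inside the partners? The calculation has an N1-N9 bond order of 1.27 at the transition state, an N9-N2 bond order of 1.30 and a C7-C5 bond order of 2.46. Does the path pause anywhere? The path has a single stage.

Now look at the two ends of the dipole. N1 shows -0.32 e on N1 at the reactant end of the path and -0.23 e on N1 at the transition state. N2 shows -0.33 e on N2 at the reactant end of the path and -0.26 e on N2 at the transition state.

Which pair of frontier orbitals sits closer? The gap from the HOMO of partner A to the LUMO of partner B at B3LYP-D3(BJ)/def2-SVP, 6.7 eV, and the gap from the HOMO of partner B to the LUMO of partner A at B3LYP-D3(BJ)/def2-SVP, 6.7 eV, are about the same.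

What does all this cost? Energies are given in electronic energy at ωB97M-V/def2-TZVP//B3LYP-D3(BJ)/def2-SVP in the gas phase, unless something else is named, and a barrier is counted from the complex of the two partners. Partner A asks for 15.9 kcal/mol of electronic energy to distort partner A into its transition-state shape at B3LYP-D3(BJ)/def2-SVP in the gas phase. Partner B asks for 11.4 kcal/mol of electronic energy to distort partner B into its transition-state shape at B3LYP-D3(BJ)/def2-SVP in the gas phase. Set against those stands an electronic interaction energy of -14.2 kcal/mol between the two distorted partners at the transition state at B3LYP-D3(BJ)/def2-SVP in the gas phase.

Now the two ends of the path: the step comes with a reaction energy in electronic energy between the minima at the two ends of the path at ωB97M-V/def2-TZVP//B3LYP-D3(BJ)/def2-SVP in the gas phase that comes to -43.6 kcal/mol.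

Two barriers remain to be read. The calculation has a barrier in electronic energy above the separated molecules at B3LYP-D3(BJ)/def2-SVP in the gas phase that comes to 13.2 kcal/mol. The one to judge is a barrier in electronic energy above the complex of the two partners at ωB97M-V/def2-TZVP//B3LYP-D3(BJ)/def2-SVP in the gas phase that comes to 22.4 kcal/mol. The blind forecast of 17.0 kcal/mol for the barrier in electronic energy above the complex of the two partners at ωB97M-V/def2-TZVP//B3LYP-D3(BJ)/def2-SVP in the gas phase lies 5.4 kcal/mol under the calculated value.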